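Which bonds change in this sulfur ylide, and what stands on the product side?

Start with the groups around the reacting atoms in `COC[CH-:3][S@+:6](C)[C:1](C)(C)[CH3:4]>>COC[CH2:3][S:6]C.C[C:1](C)=[CH2:4]`. The sulfur S6 carries the formal positive charge and three carbon partners: C3, a methyl group and C1. C3, right beside it, carries the formal negative charge, one hydrogen and a methylene group that leads on to a methoxy group. C1 bears two methyl groups and C4, and C4 is a methyl carbon too, with H4 as one of its three hydrogens.

As drawn, from left to right, this step is an alpha',beta elimination of a free sulfonium ylide over five centres, the ylide carbon taking the beta hydrogen, giving an alkene and a sulfide.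

The left side is one molecule, the ylide `COC[CH-:3][S@+:6](C)[C:1](C)(C)[CH3:4]`. The right side is two molecules, the sulfide `COC[CH2:3][S:6]C` and the alkene `[CH2:4]=[C:1](C)C`. H4 passes from C4 to C3. H4-C3 is the new bond on the product side, and H4-C4 is lost. C1-S6 is lost as well, which parts the two molecules of the right side. C4-C1 rises to a double bond, with C4 as the methylene end of the alkene. In the sulfide, C3 has two hydrogens and no formal charge, and S6 is a neutral sulfur with two carbon partners.

The two levels differ in how the energy is computed, not in the structures: the geometries are those of B3LYP-D3(BJ)/def2-SVP; by reaction energy is meant the difference between the separate, relaxed molecules of the two sides; the comparison is of electronic energies in the gas phase.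

From B3LYP-D3(BJ)/def2-SVP to ωB97M-V/def2-TZVP this step's reaction energy goes from -25.7 kcal/mol to -24.6 kcal/mol; that is a shift of +1.1 kcal/mol.

Within the class, over 62 counted steps, the shift has its median at +2.9 kcal/mol; +0.6 kcal/mol to +4.4 kcal/mol holds eight of ten; this step is among those counted and lies inside that span.

For a further step in this class, its reaction energy at B3LYP-D3(BJ)/def2-SVP plus 2.9 kcal/mol stands for the one at ωB97M-V/def2-TZVP, usually to within 2.3 kcal/mol, as far as that span reaches from the median; it is the shift's spread that the margin measures: how near either level comes to the true value is another matter; the margin, 2.3 kcal/mol, is more than half of the median's 2.9 kcal/mol: the rule tells which way the reaction energy shifts rather than by how much.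

For this step the rule yields -25.7 kcal/mol plus 2.9 kcal/mol, that is -22.8 kcal/mol; at ωB97M-V/def2-TZVP the calculation gives -24.6 kcal/mol, 1.8 kcal/mol away, inside the margin; without the median shift the two values lie 1.1 kcal/mol apart: on this step the rule widens the gap.

How often such an estimate holds was counted on some computed cases of the class; for further cases it may hold less often.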